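The question is what happens in the step `[H]/N=[C:2]1/NC[N:7]1/[CH:8]=[N:5]/C>>[H]/N=[C:2]1/NC[N:7]=[CH:8][N:5]1C`, how high its barrier stands and what its transition state looks like.

On seeing the structures, the forecaster thought of one carbon moving between two nitrogens: C2 would leave N7 and pass to N5 across the chain through C8. The drawn reactant holds a four-membered ring of C2, a ring nitrogen, a methylene carbon and N7. The arm on N7 runs through C8 to the methylated N5. The drawn product holds a six-membered ring that contains C2, N7, C8 and N5, and C2 carries an exocyclic imine group on both sides. N5-C2 forms and C2-N7 breaks, while C8-N7 rises to a double bond and N5-C8 drops to a single bond.

The forecaster reasoned that N5 would attack the guanidine carbon as a nucleophile, with N7 as the leaving group. The forecaster pictured C2 bridging the two nitrogens at the transition state, with both partial bonds stretched to roughly similar lengths. It reasoned that the breaking bond would stay somewhat shorter than the forming one, since the breaking would trail the approach. The forecaster judged that a step opening the small ring should have no late saddle point, and that the constraint of the bridge would keep it near the middle. The forecaster thought that opening the small ring and the good pairing of nucleophile and electrophile would ease the barrier, while a forced shift with a poorly angled approach would still cost energy.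

For the energies, barriers are counted from the minimum at the reactant end of the path; unless something else is named they are given in electronic energy, in the gas phase, at B3LYP-D3(BJ)/def2-SVP. The climb comes out as a barrier of 57.3 kcal/mol in electronic energy above the minimum at the reactant end of the path at M06-2X/def2-TZVP//B3LYP-D3(BJ)/def2-SVP in the gas phase. Beside it stands a barrier of 55.7 kcal/mol in electronic energy above the minimum at the reactant end of the path at ωB97M-V/def2-TZVP//B3LYP-D3(BJ)/def2-SVP in the gas phase. Third comes a barrier of 53.0 kcal/mol in electronic energy above the minimum at the reactant end of the path at B3LYP-D3(BJ)/def2-SVP in the gas phase. The blind forecast of 27.0 kcal/mol for the barrier in electronic energy above the minimum at the reactant end of the path at B3LYP-D3(BJ)/def2-SVP in the gas phase was 26.0 kcal/mol too low. The step as a whole comes with a reaction energy of -24.9 kcal/mol in electronic energy between the minima at the two ends of the path at B3LYP-D3(BJ)/def2-SVP in the gas phase.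

Now the geometry. The calculation starts from a C2-N7 distance of 1.42 Å at the reactant end of the path. The optimised saddle point then has a C2-N7 distance of 2.06 Å at the transition state. The forecast of 1.90 Å for C2-N7 was 0.16 Å too short. The new bond ends with an N5-C2 distance of 1.41 Å at the product end of the path. Its partial form in the saddle point shows an N5-C2 distance of 1.98 Å at the transition state. The forecast of 2.05 Å for N5-C2 was 0.07 Å too long, which counts as a hit. Side by side, C2-N7 at the transition state, 2.06 Å, is longer than N5-C2, 1.98 Å.

For the electronic picture, the charges are IAO charges and the bond orders are of Wiberg's kind, in the IAO basis. The calculation pairs N7 with a charge of -0.19 e at the reactant end of the path with N7 with a charge of -0.45 e at the transition state. The same comparison gives N5 with a charge of -0.33 e at the reactant end of the path and N5 with a charge of -0.24 e at the transition state. The central carbon has C2 with a charge of 0.34 e at the reactant end of the path and C2 with a charge of 0.36 e at the transition state.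

The saddle point carries a bond order of 0.38 for N5-C2 and a bond order of 0.34 for C2-N7. The chain through C8 has a bond order of 1.27 for C8-N7 and a bond order of 1.67 for N5-C8. N5-C2 has made 36% of its change in bond order, and C2-N7 has made 67% of its change in bond order. C2-N7 is further along than N5-C2 at the transition state. The guess that the breaking bond would trail the forming one and stay the shorter of the two does not hold. The path runs in one stage. On average the two forming and breaking bonds stand at 52% of their change in bond order at the transition state. The blind forecast that the transition state would be central holds: the saddle point is central.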